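Reading the groups off the drawing, `COc1cccc([C-:3]([CH:1]=[CH2:9])[N+:5](C)=[CH2:7])c1>>COc1cccc([C:3]2=[CH:1][CH2:9][CH2:7][N:5]2C)c1`: C3 carries the formal negative charge and has three neighbours. One is a phenyl ring with a methoxy group meta to C3. One is a vinyl group, with C1 bearing one hydrogen and C9 as its methylene end. The third is N5, which carries the formal positive charge and a methyl group and is double-bonded to C7, a second methylene end. The molecule is neutral overall, with its two charges on adjacent atoms. The two methylene ends stand at the two ends of one open chain of five atoms: C9, C1, C3, N5, C7.

The reaction joins those ends: C7-C9 forms. Nothing is drawn as breaking outright. In the same step, N5-C7 drops to a single bond, C1-C9 drops to a single bond, and C3-C1 rises to a double bond. The product holds a new five-membered ring with one nitrogen in it and no formal charges. C7 and C9 now each bear two hydrogens and two ring neighbours, and N5 is a neutral ring nitrogen.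

39 reactions that we have computed ourselves make up a card (the numbers of one class's reactions, counted together) of this reaction's class: each is, as drawn, a 1,5-electrocyclisation of a C-vinyl azomethine ylide; these reactions all start from an N-methyl azomethine ylide with a CH2 end and with a vinyl group and a second group on its other carbon. Electronic energies throughout, at ωB97M-V/def2-TZVP//B3LYP-D3(BJ)/def2-SVP in the gas phase; barriers are measured from the minimum at the reactant end of the path. The card's median barrier is 7.2 kcal/mol, and eight of ten of its barriers lie between 6.1 kcal/mol and 8.2 kcal/mol. The card's test on itself: each member is left out in turn and given the median of the others; the mean absolute error is 0.7 kcal/mol, and 97% of the estimates lie within two kcal/mol. The other members' median gives this reaction 7.2 kcal/mol. This reaction's calculated barrier is 6.9 kcal/mol. Of the card's barriers eight in ten fill a range, and this one lies inside it. The estimate stands 0.3 kcal/mol too high, which is smaller than the 0.7 kcal/mol that the card errs by on the mean. At the saddle point, for C7-C9 eight of ten of the card's reactions have 2.44 Å to 2.48 Å, the card estimates 2.45 Å, and the calculation gives 2.46 Å.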